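In `CCC(C)=[C:6]=[O:9].CO[C:4](C)=[C:7]=O>>CC/C(C)=[C:6]1/[O:9][C:7](=O)[C@:4]1(C)OC`, what becomes of C4-C6, C7-O9, C4-C7 and C6-O9? The step drawn here, read from left to right, is a [2+2] cycloaddition of two ketenes to a 4-alkylidene beta-lactone (the diketene type).

Which atoms does each molecule bring? The ketene `CCC(C)=[C:6]=[O:9]` has C6 as its central carbon, with O9 as its oxygen, double-bonded to C6. On its other side, C6 is double-bonded to an unlabelled carbon that bears an ethyl group and a methyl group. The ketene `CO[C:4](C)=[C:7]=O` has C7 as its central carbon, double-bonded to an unlabelled oxygen. On its other side, C7 is double-bonded to C4, and C4 bears a methyl group and a methoxy group.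

Which bonds join the two molecules? Two bonds form. C4-C6 links the substituted carbon of the methoxy ketene to the central carbon of the ethyl methyl ketene. C7-O9 links the central carbon of the methoxy ketene to the oxygen of the ethyl methyl ketene.

Which bonds stay but change their drawn order? C4-C7 drops to a single bond. C6-O9 drops to a single bond. Neither molecule sheds an atom, and both of these pairs of atoms remain bonded in the product.

What is new in the product? `CC/C(C)=[C:6]1/[O:9][C:7](=O)[C@:4]1(C)OC` has a four-membered ring made of C4, C6, O9 and C7. C4 now bears four single bonds, to its methyl group, its methoxy group, C6 and C7. C6 carries a double bond outside the ring, to the carbon with the ethyl and methyl groups. C7 is the ring's carbonyl carbon, bonded to O9 and to its unlabelled oxygen.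

Gas phase, electronic energies, barriers from the separated molecules; the geometries come from B3LYP-D3(BJ)/def2-SVP. This step's barrier is 12.8 kcal/mol at B3LYP-D3(BJ)/def2-SVP and 15.8 kcal/mol at B3LYP-D3(BJ)/def2-TZVP: it moves by +3.0 kcal/mol. Eight of ten of the 266 steps of its class computed alike show a move between +1.2 kcal/mol and +3.4 kcal/mol, with a median of +2.5 kcal/mol: this step lies inside that span. Add the class's median to a barrier at B3LYP-D3(BJ)/def2-SVP: in eight of ten or more of these steps the sum lay within 1.3 kcal/mol of the barrier at B3LYP-D3(BJ)/def2-TZVP; on a next step of the class allow for as much. For this step the sum is 15.3 kcal/mol and the barrier at B3LYP-D3(BJ)/def2-TZVP 15.8 kcal/mol: 0.5 kcal/mol apart, within the allowance.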